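On the drawn reactant, an ethynyl group and a hydroxyl group sit on one carbon, and a carboxylic acid group stands one methylene group away from it: `C#C[CH:1](C[C:4](O)=[O:5])[OH:2]>>C#C[C:1](C[CH:4](O)[OH:5])=[O:2]`. A carbon-hydrogen bond forms, a hydrogen-oxygen bond forms, a carbon-hydrogen bond breaks, a hydrogen-oxygen bond breaks, a carbon-oxygen single bond becomes a double bond and a carbon-oxygen double bond becomes a single bond: this pattern the step shares with the other members of its class, steps that start from one molecule, all from two public data sets, all recomputed at one level. The class takes in which changing bonds share an atom and leaves out all else in a structure; in size the members go up to 10 non-hydrogen atoms. The reactant is a hydroxy acid with a terminal alkyne. C1 is the carbon that bears the ethynyl group, the methylene group, H1 and the oxygen O2, which carries H2. C4 is the carboxyl carbon: it bears the same methylene group, a hydroxyl group and the doubly bonded O5. Two hydrogens change their partners. H1 passes from C1 to C4: C1-H1 breaks and C4-H1 forms. H2 passes from O2 to O5: O2-H2 breaks and O5-H2 forms. C1-O2 rises to a double bond, and C4-O5 drops to a single bond. At the saddle point the six atoms C1, H1, C4, O5, H2 and O2 form a ring. The product has a ketone at C1, next to the ethynyl group, and C4 now bears the former H1 and two hydroxyl groups, the new one made up of O5 and H2. One level throughout, B3LYP-D3(BJ)/def2-SVP, gas phase, geometries and harmonic frequencies included; in this class one molecule passes through the saddle point; each barrier is taken from the minimum at the reactant end of the path. To the electronic barrier is added the change in zero-point energy, the energy that a molecule's vibrations keep even at absolute zero. With zero-point energy the barrier of this step reads 61.9 kcal/mol, in electronic energy 66.7 kcal/mol: they differ by the correction, -4.8 kcal/mol. Counted over 76 of the class's steps, the correction has a median of -4.2 kcal/mol; the middle four fifths reach from -5.1 kcal/mol to -3.3 kcal/mol; the step told here lies inside that range. With 4.2 kcal/mol taken off, the electronic barrier met the barrier with zero-point energy within 0.9 kcal/mol in at least four of five counted steps; the same serves for a further step of the class. For this step the median correction gives 62.5 kcal/mol, the computed barrier 61.9 kcal/mol: a gap of 0.6 kcal/mol, inside the margin.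

How often such an estimate holds was counted on some computed cases of the class; for further cases it may hold less often.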